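Student: When people quote "the barrier" for a step like this one, which number do they actually mean?

Tutor: Let us begin with the drawing, and then take the numbers one at a time. Here is the step: `C[C:5](=[O:8])[N-:4][N+:1]#[C:9]c1cccc(C(F)(F)F)c1>>C[c:5]1[o:8][c:9](-c2cccc(C(F)(F)F)c2)[n:1][n:4]1`. C5 carries a methyl group and the oxygen O8, and it is bonded to the negatively charged N4. N4 is joined to the positively charged N1, and N1 is triply bonded to C9, which bears a benzene ring with a trifluoromethyl group on it. The step drawn here, read from left to right, is a ring closure of an N-acyl nitrile imine to a 1,3,4-oxadiazole. The new bond is C9-O8. C5-O8 drops to a single bond, N1-C9 drops to a double bond, and N4-C5 rises to a double bond. The product holds a five-membered ring.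

One saddle point lies between these two structures, and several correct numbers can be quoted for it. So we have some questions to put. How high is the climb? From which starting point is it counted? How far does it move when the level of theory changes on the same geometries? And what happens with a continuum solvent?

For this step, the level is ωB97M-V/def2-TZVP//B3LYP-D3(BJ)/def2-SVP in the gas phase and the energies are given in electronic energy, unless something else is named; a barrier is counted from the reactant at its lowest located minimum. The ring closure then has a 4.4 kcal/mol barrier in electronic energy above the reactant at its lowest located minimum at ωB97M-V/def2-TZVP//B3LYP-D3(BJ)/def2-SVP in the gas phase.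

Now the starting point. One molecule reacts here, with a single reactant on the left of the arrow. A starting point of its own is the minimum at the reactant end of the path, and the calculation places the saddle point at a 4.4 kcal/mol barrier in electronic energy above the minimum at the reactant end of the path at ωB97M-V/def2-TZVP//B3LYP-D3(BJ)/def2-SVP in the gas phase.

Next, hold the geometries and vary the level. On the geometries optimised at B3LYP-D3(BJ)/def2-SVP, the saddle point's and those of the minima on both sides, the barrier in electronic energy above the reactant at its lowest located minimum in the gas phase comes to 6.0 kcal/mol at B3LYP-D3(BJ)/def2-SVP, 5.2 kcal/mol at B3LYP/6-31G(d), 6.3 kcal/mol at PBE0-D3(BJ)/def2-SVP, 6.4 kcal/mol at ωB97X-D/def2-SVP and 4.4 kcal/mol at ωB97M-V/def2-TZVP. Now compare each with the level of the geometries. To begin with, in electronic energy in the gas phase, the change from B3LYP-D3(BJ)/def2-SVP to B3LYP/6-31G(d)//B3LYP-D3(BJ)/def2-SVP moves the barrier, counted from the reactant at its lowest located minimum, by 0.8 kcal/mol, which counts as about the same. Next, in electronic energy in the gas phase, the change from B3LYP-D3(BJ)/def2-SVP to PBE0-D3(BJ)/def2-SVP//B3LYP-D3(BJ)/def2-SVP moves the barrier, counted from the reactant at its lowest located minimum, by 0.3 kcal/mol, which counts as about the same. And for the range-separated functional, in electronic energy in the gas phase, the change from B3LYP-D3(BJ)/def2-SVP to ωB97X-D/def2-SVP//B3LYP-D3(BJ)/def2-SVP moves the barrier, counted from the reactant at its lowest located minimum, by 0.4 kcal/mol, which counts as about the same.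

Then the solvent models. For acetonitrile, going from the gas phase to a conductor-like polarizable continuum model of acetonitrile at B3LYP-D3(BJ)/def2-SVP, in electronic energy, raises the barrier, counted from the reactant at its lowest located minimum, by 1.4 kcal/mol. With the other model of that solvent, going from the gas phase to the SMD (solvation model based on density) continuum model of acetonitrile at B3LYP-D3(BJ)/def2-SVP, in electronic energy, raises the barrier, counted from the reactant at its lowest located minimum, by 1.6 kcal/mol. Turning to toluene, going from the gas phase to a conductor-like polarizable continuum model of toluene at B3LYP-D3(BJ)/def2-SVP, in electronic energy, moves the barrier, counted from the reactant at its lowest located minimum, by 0.8 kcal/mol, which counts as about the same. With the other model of toluene, going from the gas phase to the SMD (solvation model based on density) continuum model of toluene at B3LYP-D3(BJ)/def2-SVP, in electronic energy, raises the barrier, counted from the reactant at its lowest located minimum, by 1.4 kcal/mol.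

The step ends at `Cc1nnc(-c2cccc(C(F)(F)F)c2)o1`. The closure has a -33.7 kcal/mol reaction energy in electronic energy between the minima at the two ends of the path at B3LYP-D3(BJ)/def2-SVP in the gas phase. It also has a -42.8 kcal/mol reaction energy in electronic energy between the minima at the two ends of the path at ωB97M-V/def2-TZVP//B3LYP-D3(BJ)/def2-SVP in the gas phase.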